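The bonds that have to be made and broken can be read from the reaction as drawn, `C[O:4][C:6][CH2:1]C(F)(F)F>>C[O:4]/[CH:6]=[CH:1]/C(F)(F)F`: H1-C6 forms and H1-C1 breaks. The step drawn here, read from left to right, is a 1,2-shift of hydrogen in a singlet carbene.

The reactant, `C[O:4][C:6][CH2:1]C(F)(F)F`, is the carbene, and its carbene centre is C6. As drawn, C6 has two bonds to neighbouring heavy atoms, one to O4 and one to C1, and it carries no hydrogen. C6 bears a methoxy group through O4, with the methyl group on the far side of that oxygen. C1, the neighbouring carbon, is a methylene carbon: it bears H1, a second hydrogen and a trifluoromethyl group. The reacting atoms are therefore flanked by an oxygen substituent on C6 and a fluorinated carbon substituent on C1.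

The product, `C[O:4]/[CH:6]=[CH:1]/C(F)(F)F`, is an alkene built from the same atoms. C6 bears O4, the former H1 and C1 in this structure, and C1 bears its remaining hydrogen and the trifluoromethyl group. Each alkene carbon thus carries one hydrogen and one further group, the methoxy group on C6 and the trifluoromethyl group on C1. The double bond is drawn with these two groups trans to each other. Neither structure holds a ring or a formal charge, and both are open chains.

Three changes are visible in the drawing. H1-C1 breaks, H1-C6 forms, and C1-C6 rises to a double bond. O4-C6 is drawn as a single bond on both sides, and the drawing alone gives no word on that bond. The methyl group, the three fluorines and the remaining hydrogen on C1 keep their bonds as drawn. One hydrogen moves, from one carbon to its neighbour, and all of this happens within a single molecule, with no second partner in the step.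

Connectivity is what the drawings give. What the structures leave open is how far the two bonds to H1 have come at the saddle point, and where this step stands among the others of its class.

Counted from the minimum at the reactant end of the path, the energies are electronic, at B3LYP-D3(BJ)/def2-SVP in the gas phase; how far a bond has come is measured by the share made of its change in Wiberg bond order from end to end of the path. The step has a barrier of 24.9 kcal/mol and a reaction energy of -52.4 kcal/mol. At the saddle point H1-C6 measures 1.32 Å (bond order 0.45) and H1-C1 measures 1.34 Å (bond order 0.44). At the saddle point the two forming and breaking bonds have come 50% of their way on the mean; its class, 74 steps computed alike, has a median of 48%, with eight of ten from 38% to 52%: this step lies inside that span. These steps split at their median reaction energy, -53.6 kcal/mol: the more downhill half has its saddle points at a median of 44%, the other half at 51%: in this class the bonds have come less far at the saddle points of the more downhill steps; this step is of the less downhill half. Beside two other classes computed alike, from the most downhill on, each with its median reaction energy and the median of how far the bonds have come at its saddle points: this step's class, 74 steps: -53.6 kcal/mol, 48%; a Diels-Alder reaction of a 2-pyrone with an alkene, 32 steps: -13.6 kcal/mol, 40%; a Chugaev elimination, 61 steps: +3.3 kcal/mol, 45%. Within 10 points of the median of this step's class: there lie eight of ten or more of its steps, and so much a next step of the class has to allow for; less far the more downhill that next step is. At the more reliable ωB97M-V/def2-TZVP the median reaction energy for the Diels-Alder reaction of a 2-pyrone with an alkene would be about -21 kcal/mol in place of -13.6 kcal/mol.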